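What can be read off the drawing alone? The reactant `O[CH:4]1NC[CH:2]1[OH:3]` is a ring of four atoms: a nitrogen, a methylene carbon, and the two carbons C2 and C4, each of which bears a hydroxyl group. C4 is joined to the ring nitrogen, and C2 to the methylene carbon. The hydroxyl group on C2 is O3 with its hydrogen H3. The product `O[CH2:4]NC[CH:2]=[O:3]` is an open chain, with an aldehyde group at one end and a hydroxymethyl group on nitrogen at the other. To get from one to the other, C4-C2 breaks, O3-H3 breaks, C4-H3 forms, and C2-O3 rises to a double bond. The reacting atoms C4, C2, O3 and H3 make up the ring of four atoms at the transition state.

What would one say without a calculation? The forecaster reasoned that a hydrogen shift from oxygen to carbon through four centres should be costly. It reasoned that the small ring would make the stretching of C4-C2 cheap, and that the heteroatoms on C4 and the emerging carbonyl group at C2 would help further. The forecaster expected the barrier to come out well under that of an unassisted shift of this kind. The forecaster thought that C4-C2 would lengthen ahead of O3-H3, with the hydrogen transfer completing behind the saddle point. The forecaster pictured a path in two stages through one transition state, and it expected that transition state to be central.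

Each of these claims needs a number, and numbers need conventions. On the energies, barriers are counted from the minimum at the reactant end of the path; unless something else is named they are given in electronic energy, in the gas phase, at B3LYP-D3(BJ)/def2-SVP. On the bonds, the bond orders are of Wiberg's kind, in the IAO basis.

Where do the three bonds stand near the start of the stretch, and what has been paid by then? In the calculation, at 22% of the stretch of the path in which the bonds change the electronic energy at B3LYP-D3(BJ)/def2-SVP in the gas phase is 64.0 kcal/mol above the minimum at the reactant end of the path, with C4-H3 at 1.85 Å (bond order 0.04), O3-H3 at 1.11 Å (0.59), C4-C2 at 1.94 Å (0.68).

How high is the top? The path passes over a 77.4 kcal/mol barrier in electronic energy above the minimum at the reactant end of the path at B3LYP-D3(BJ)/def2-SVP in the gas phase. A second functional on the same geometries finds an 81.4 kcal/mol barrier in electronic energy above the minimum at the reactant end of the path at ωB97M-V/def2-TZVP//B3LYP-D3(BJ)/def2-SVP in the gas phase. Set against that height, the blind forecast of 38.0 kcal/mol for the barrier in electronic energy above the minimum at the reactant end of the path at B3LYP-D3(BJ)/def2-SVP in the gas phase lies 39.4 kcal/mol under the calculated value.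

Where on the stretch does the top lie? By the computed path, the transition state lies at 36% of the stretch of the path in which the bonds change. The blind forecast that the transition state would be central holds: judged by how far the bond changes have come, the transition state is central.

Which bond moves when? Each bond has a mark of its own to look at. O3-H3 reaches half of its change at 29% of the stretch of the path in which the bonds change, and C4-C2 reaches half of its change at 34% of that stretch. For the new bond to carbon, C4-H3 reaches half of its change at 52% of that stretch. Now the sequence of the two breaking bonds: the blind forecast that C4-C2 would change before O3-H3 along the path stays open: the calculation does not settle it. As to the number of stages, the forecast that the path would run in two stages does not hold: along the path the bonds change in one stage.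

What remains to be checked is the far end of the stretch: is H3 seated on C4, and how wide has the gap between C4 and C2 become? There, at 100% of the stretch of the path in which the bonds change the electronic energy at B3LYP-D3(BJ)/def2-SVP in the gas phase is 20.8 kcal/mol above the minimum at the reactant end of the path, with C4-H3 at 1.08 Å (bond order 0.83), O3-H3 at 1.96 Å (0.00), C4-C2 at 2.29 Å (0.04).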